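Notes to self on the rearrangement `Oc1ccc([C:3]#[C:2][CH2:5][O:6][CH:1]=[CH2:7])cc1>>Oc1ccc([C:3]([CH2:7][CH:1]=[O:6])=[C:2]=[CH2:5])cc1`.

Start from the drawing. The reactant `[CH2:7]=[CH:1][O:6][CH2:5][C:2]#[C:3]c1ccc(O)cc1` has a vinyl group, C7 and C1, hanging on the ether oxygen O6. O6 is bonded to the methylene carbon C5, and C5 sits next to the alkyne C2-C3. C3 carries the benzene ring with a hydroxy group para to it. C7 is an unsubstituted methylene end. C1 bears one hydrogen and O6.

Now the bookkeeping. C7-C3 forms, O6-C5 breaks. C1-O6 rises to a double bond, giving the aldehyde group of the product. C5-C2 rises to a double bond. C7-C1 drops to a single bond. C2-C3 goes from triple to double, so C3, C2 and C5 end up as an allene in `[CH2:5]=[C:2]=[C:3]([CH2:7][CH:1]=[O:6])c1ccc(O)cc1`, with the aryl group still on C3. The chain C7, C1, O6, C5, C2, C3 has C7 and C3 as its two ends. At the saddle point the reacting atoms form a ring of six atoms.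

The saddle point and the minima on both sides were optimised at B3LYP-D3(BJ)/def2-SVP in the gas phase. The other two levels are single points on those structures.

Open questions. How high is the barrier? What does the dispersion term do to it? How far does the number differ when the level is changed?

Convention for what comes next: energies are given in electronic energy at B3LYP-D3(BJ)/def2-SVP in the gas phase, unless something else is named, and a barrier is counted from the reactant at its lowest located minimum.

Shifts before absolute values. For the dispersion term, at B3LYP-D3(BJ)/def2-SVP, in electronic energy, the D3(BJ) dispersion term lowers the barrier, counted from the reactant at its lowest located minimum, by 4.0 kcal/mol. For the other level, the calculation finds that going from B3LYP-D3(BJ)/def2-SVP to ωB97X-D/def2-TZVP//B3LYP-D3(BJ)/def2-SVP, in electronic energy in the gas phase, raises the barrier, counted from the reactant at its lowest located minimum, by 5.6 kcal/mol.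

Then the barriers themselves, as a set: keeping the structures of the saddle point and of the minima on both sides as B3LYP-D3(BJ)/def2-SVP gave them, the barrier in electronic energy above the reactant at its lowest located minimum in the gas phase is 29.4 kcal/mol at B3LYP-D3(BJ)/def2-SVP, 33.5 kcal/mol at B3LYP/def2-SVP and 35.1 kcal/mol at ωB97X-D/def2-TZVP.

Reaction energies get their own paragraph. What separates the ether from the allenyl aldehyde? The geometry's own level has a reaction energy of -21.0 kcal/mol in electronic energy between the separate, relaxed molecules of the two sides at B3LYP-D3(BJ)/def2-SVP in the gas phase. With the dispersion term left off, the result is a reaction energy of -17.4 kcal/mol in electronic energy between the separate, relaxed molecules of the two sides at B3LYP/def2-SVP//B3LYP-D3(BJ)/def2-SVP in the gas phase. The remaining single point comes out as a reaction energy of -20.3 kcal/mol in electronic energy between the separate, relaxed molecules of the two sides at ωB97X-D/def2-TZVP//B3LYP-D3(BJ)/def2-SVP in the gas phase.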